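`Clc1ccccc1[C:3](c1ccccc1Cl)=[O+:1][O-:7].[OH2:6]`

Take C3-O6, O7-H6 and O6-H6: which of these three bonds do you have to make, and which do you have to break? Start from the reaction as drawn: `Clc1ccccc1[C:3](c1ccccc1Cl)=[O+:1][O-:7].[OH2:6]>>Clc1ccccc1[C:3](c1ccccc1Cl)([O:1][OH:7])[OH:6]`. As drawn, from left to right, this step is an addition of the O-H bond of a single water or alcohol molecule across a carbonyl oxide, computed in the gas phase.

What stands on the left? You have two molecules. The carbonyl oxide `[O-:7][O+:1]=[C:3](c1ccccc1Cl)c1ccccc1Cl` has C3 doubly bonded to O1, and O1 singly bonded to O7; O1 carries a formal positive charge and O7 a formal negative charge. The second molecule, `[OH2:6]`, is water, with O6 bonded to H6 and to a second hydrogen. What sits on C3? Two phenyl rings, each with a chlorine on the ring carbon next to the one bonded to C3. And on the right? One neutral molecule, `OOC(O)(c1ccccc1Cl)c1ccccc1Cl`, with no formal charge on any atom.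

Now you can answer the opening question. C3-O6 forms, and O7-H6 forms. O6-H6 breaks: H6 passes from O6 to O7. C3-O1 drops to a single bond. What becomes of the oxygens? O6, with its remaining hydrogen, is a hydroxyl group on C3. O1 links C3 to O7, and O7 carries the former H6, which gives a hydroperoxy group on that same carbon. Count the bonds at C3 on the right: you find four single bonds, to the two rings, to O1 and to O6.

Reaction energies are differences between the separate, relaxed molecules of the two sides; one set of geometries, optimised at B3LYP-D3(BJ)/def2-SVP, serves both levels; electronic energies in the gas phase are used throughout. This step's reaction energy reads -37.4 kcal/mol at B3LYP/def2-SVP and -41.1 kcal/mol at B3LYP-D3(BJ)/def2-SVP: the reaction energy shifts by -3.7 kcal/mol. In this class, with 95 steps counted, the same change of level shifts the reaction energy by -4.5 kcal/mol in the median, by -6.9 kcal/mol to -2.8 kcal/mol in eight of ten; this step is among those counted and lies inside that span. Given a further step of the class, take 4.5 kcal/mol off the value at B3LYP/def2-SVP, and the result estimates its reaction energy at B3LYP-D3(BJ)/def2-SVP; the margin is 2.4 kcal/mol, as far as that span reaches from the median; what the margin covers is the shift's spread among the counted steps, not the error of either level. This step by the rule: -37.4 kcal/mol less 4.5 kcal/mol comes to -41.9 kcal/mol; at B3LYP-D3(BJ)/def2-SVP the calculation gives -41.1 kcal/mol; 0.8 kcal/mol apart, inside the margin.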